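`C[C@@:9]1([CH:6]=O)[CH:5]=[CH:3][CH:4]=[C:7]1C1CCCC1>>C[C:9]1=[C:7](C2CCCC2)[CH:4]=[CH:3][C@H:5]1[CH:6]=O`

`C[C@:9]1([CH:6]=O)[CH:5]=[CH:3][CH:4]=[C:7]1c1ccccc1Cl>>C[C:9]1=[C:7](c2ccccc2Cl)[CH:4]=[CH:3][C@@H:5]1[CH:6]=O`

The pair shown is made of two reactions of a single class: from left to right as drawn, a [1,5]-sigmatropic shift of an acyl group around a cyclopentadiene ring each time.

Both the cyclopentyl member and the 2-chlorophenyl member are built on one five-membered carbon ring of C9, C5, C3, C4 and C7, with a methyl group on C9 and a formyl group whose carbon is C6. On the left-hand side of each reaction, the formyl group stands on C9, which bears no hydrogen, and C5 bears one hydrogen. On the right-hand side, the formyl group stands on C5, beside that hydrogen, and C9 bears the methyl group as its one substituent. The right-hand side has the C6-C5 bond, which the left-hand side lacks, and the C6-C9 bond is gone. In the ring, C9-C7 and C3-C4 each rise to a double bond, and C5-C3 and C4-C7 each drop to a single bond. The one group that is changed is the substituent on C7: a cyclopentyl ring in the cyclopentyl member, and in the 2-chlorophenyl member a benzene ring with its chlorine on the carbon next to the point of attachment. On the left-hand side, this group sits on an atom next to C9, the atom at one end of the C6-C9 bond. On the right-hand side, its atom C7 is doubly bonded to C9, and C5, the atom at one end of the C6-C5 bond, is two ring bonds away from C7.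

A difference of 1.0 kcal/mol or less is too close to call; above that, the lower reaction energy is the more negative or less positive one; the same structures, those optimised at B3LYP-D3(BJ)/def2-SVP, are used at both levels; the four reaction energies are electronic energies, computed for the gas phase; either member's reaction energy is a difference between the reactant and the product, each at its lowest located minimum: right-hand side less left-hand side.

For the reaction energy at M06-2X/def2-TZVP the calculation returns 0.3 kcal/mol for the cyclopentyl member and -1.4 kcal/mol for the 2-chlorophenyl member; the difference comes to 1.7 kcal/mol, and the lower value belongs to the 2-chlorophenyl member.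

At ωB97M-V/def2-TZVP, -0.1 kcal/mol is computed as the reaction energy of the cyclopentyl member, -1.7 kcal/mol as that of the 2-chlorophenyl member: a difference of 1.6 kcal/mol, and the 2-chlorophenyl member lies lower.

On paper, the 2-chlorophenyl member's reaction forwards and the cyclopentyl member's backwards add up to an exchange, whose energy is the 2-chlorophenyl member's reaction energy less the cyclopentyl member's.

The shifts from M06-2X/def2-TZVP to ωB97M-V/def2-TZVP are -0.4 kcal/mol (the cyclopentyl member) and -0.3 kcal/mol (the 2-chlorophenyl member); with its sign, the difference is -1.7 kcal/mol before and -1.6 kcal/mol after the change, 0.1 kcal/mol apart.

For 155 pairs from 129 reactions of the class, signs aside, the median is 0.2 kcal/mol for a reaction energy's shift and 0.1 kcal/mol for a difference's change, and 0.3 kcal/mol bounds the change in eight pairs out of ten; of 61 pairs with a lower member at M06-2X/def2-TZVP, that member is still the lower at ωB97M-V/def2-TZVP in 58, the other one in none, and the call is too close in 3; this pair is part of that count.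

For one more pair from the class, the difference at ωB97M-V/def2-TZVP can be put equal to the one at M06-2X/def2-TZVP, a rule that is off by 0.3 kcal/mol or less eight times out of ten; the ranking is kept in 58 of 61 ranked pairs; single reaction energies are shifted at least twice as much, 0.2 kcal/mol against 0.1 kcal/mol in the median; what is measured is the change of level, not the error of either level.

In this pair the difference changes by 0.1 kcal/mol, within the rule's 0.3 kcal/mol; at M06-2X/def2-TZVP as at ωB97M-V/def2-TZVP, the lower reaction energy belongs to the 2-chlorophenyl member.

How often such an estimate holds was counted on some computed cases of the class; for further cases it may hold less often.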